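The bonds come first, and this is the drawing that holds them, an acetyl norbornane carrying an isothiocyanate group next to a manganese hydride pincer complex: `C[C:7]([C@@H]1C[C@@H]2C[C@H]1[C@H](N=C=S)C2)=[O:6].[MnH:5]<-1<-2(<-[P:8](CC[NH:4]1CC[P:3]2(C(C)C)C(C)C)(C(C)C)C(C)C)(<-[C-]#[O+])<-[C-]#[O+]>>C[C@@H:7]([C@@H]1C[C@@H]2C[C@H]1[C@H](N=C=S)C2)[O-:6].[Mn+:5]<-1<-2(<-[C-]#[O+])(<-[C-]#[O+])<-[P:8](C(C)C)(C(C)C)CC[NH:4]2CC[P:3]1(C(C)C)C(C)C`. By the drawing, C7-H5 forms while Mn5-H5 breaks. The origin of both geometries and energies is OrbMol v2 (a neural network potential). At the start Mn5 holds two carbon monoxide ligands and an amine pincer with two diisopropylphosphino arms. An arrow in the drawing is a bond whose two electrons come from the ligand. Reading the metal side, H5 sits on Mn5, H4 sits on N4, and N4 reaches P3 and P8 through an ethylene linker each. On the organic side, C7 is a ketone carbon with a double bond to O6, and it carries a methyl group and the norbornane cage. The step is a hydride transfer from manganese to a carbonyl carbon, which gives an ion pair. In the end drawing, C7 carries the former H5, O6, the methyl group and the cage, O6 has a negative charge, and Mn5 has a positive one. The cage with its isothiocyanate group stays as drawn across the step, and both phosphorus atoms and the carbon monoxide ligands stay on Mn5.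

Now for what the drawing leaves open. Do the partners come in separately, or do they already sit together? The two drawn molecules lie together as a single complex at the start. Which spin state are we working on? All three points were treated with paired spins, as a singlet. Once H5 has landed on C7, has it let go of the metal entirely? At the end H5 still bridges to Mn5, though the drawing shows no bond. And what happens to the amine proton and the charged partners after the transfer? At the end H4 is still on N4 and holds O6, and the two ions lie together as a pair.

On to the geometry. No bond lengths are given for the start and the end, as too few were checked. Take the transfer itself: C7-H5 is 1.65 Å at the saddle point, and at the saddle point Mn5-H5 reads 1.75 Å. The angle Mn5-H5-C7 is 145° in the transition structure. On the carbonyl side, O6···H4 is 2.01 Å in the transition state, and N4-H4 is 1.03 Å at the saddle point. At the saddle point O6-C7 reads 1.25 Å. Then the pincer: Mn5-N4 is 2.14 Å at the transition state, and Mn5-P3 is 2.33 Å in the transition state. At the transition state Mn5-P8 reads 2.27 Å.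

Last come the energies. OrbMol v2 was fitted to ωB97M-V/def2-TZVPD; a small network trained at this level on like steps corrected its electronic energies. The electronic energies include no zero-point energy, and a hydrogen moves in this step. The measure is gas-phase electronic energy, from the starting minimum. The forward step has to clear a 14.1 kcal/mol barrier. The start is one located arrangement of the partners, in one conformer, which need not be the lowest. The end lies 9.6 kcal/mol above the start. Only this one step of the cycle was calculated.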